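What happens in this ring closure, how far is its barrier corrected, and which way?

Start with what the drawing shows, `C=[C:8]([C:9](N)=[CH2:6])[N:5](C)N>>C=[C:8]1[C-:9](N)[CH2:6][N@+:5]1(C)N`: C9 carries an amino group, and N5 carries a methyl group and a second amino group. In this step a carbon-nitrogen bond forms and a carbon-carbon double bond becomes a single bond; the steps of its class, steps that start from one molecule, taken from a public data set and computed anew, all share this pattern of bonds between the same elements. Of a structure only the changing bonds, and which of them have an atom in common, decide on membership; 10 non-hydrogen atoms is the largest member's size.

The reactant is a single open-chain molecule with no formal charge on any atom. Its carbon skeleton is a chain of four carbons with two double bonds: an unlabelled methylene end is double-bonded to C8, the methylene end C6 is double-bonded to C9, and a single bond joins C8 to C9. N5 stands on C8, and the stretch N5, C8, C9, C6 has N5 and C6 at its ends.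

Between those two ends the new bond N5-C6 forms, and C9-C6 drops to a single bond. This closes a four-membered ring of N5, C6, C9 and C8. N5 now has four bonds, to C8, C6, the methyl group and its amino group, and bears a formal positive charge; it is drawn as a stereocentre. C9 now has three bonds, to C8, C6 and its amino group, and bears a formal negative charge.

B3LYP-D3(BJ)/def2-SVP, gas phase, for energies, geometries and harmonic frequencies alike; in this class one molecule passes through the saddle point, and both barriers count from the minimum at the reactant end of the path. At absolute zero the vibrations still hold energy, the zero-point energy; its change up to the saddle point corrects the electronic barrier. This step has an electronic barrier of 67.2 kcal/mol; with zero-point energy it stands at 65.5 kcal/mol: a correction of -1.7 kcal/mol. 77 steps counted for the class: a median correction of -2.0 kcal/mol, four in five between -2.7 kcal/mol and -1.3 kcal/mol; this step's correction lies inside that range. With 2.0 kcal/mol taken off, the electronic barrier met the barrier with zero-point energy within 0.7 kcal/mol in at least four of five counted steps; the same serves for a further step of the class. Here: 67.2 kcal/mol less 2.0 kcal/mol leaves 65.2 kcal/mol, against 65.5 kcal/mol computed: 0.3 kcal/mol apart, inside the margin.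

How often such an estimate holds was counted on some computed cases of the class; for further cases it may hold less often.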